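Look at the groups on the reacting atoms in `N#CC[N:2]=[N+:7]=[N-:5].COC(=O)[CH:9]=[C:8](C)C>>COC(=O)[C@@H:9]1[N:5]=[N:7][N:2](CC#N)[C:8]1(C)C`. What does N2 carry? A methylene group, and that methylene bears the cyano group. On the alkene, C8 holds two methyl groups, and C9 holds one hydrogen and the methyl ester group. The step drawn here, read from left to right, is a 1,3-dipolar cycloaddition of an azide to an alkene.

Now take the two sides in turn. On the left you have two molecules. One is an organic azide, a chain of three nitrogens, N2, N7 and N5, drawn with a formal plus charge on N7 and a formal minus charge on N5. The other is an unsaturated methyl ester, and its alkene is the double bond C8-C9. On the right you have one molecule, with a ring of five atoms: C8, C9, N5, N7 and N2. Which bonds are new? Two of them, N2-C8 and N5-C9. And which double bonds are gone? C8-C9 drops to a single bond, and N2-N7 drops to a single bond. What of the formal charges? The product is drawn with none. Its ring holds one double bond, between N5 and N7, and C9 is drawn with a defined configuration.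

By reaction energy is meant the difference between the separate, relaxed molecules of the two sides; one set of geometries, optimised at B3LYP-D3(BJ)/def2-SVP, serves both levels; the comparison is of electronic energies in the gas phase. At M06-2X/def2-TZVP this step's reaction energy is -25.0 kcal/mol; at ωB97M-V/def2-TZVP it is -28.5 kcal/mol; that is a shift of -3.5 kcal/mol. Within the class, over 636 counted steps, the shift has its median at -3.4 kcal/mol; -4.0 kcal/mol to -2.8 kcal/mol holds eight of ten; this step, one of those counted, lies inside that span. On a further step of the class, the class's rule gives its reaction energy at ωB97M-V/def2-TZVP as the one at M06-2X/def2-TZVP less 3.4 kcal/mol, give or take 0.6 kcal/mol (how far the span above reaches from its median); what the margin covers is the shift's spread among the counted steps, not the error of either level. Applied to this step, the rule turns -25.0 kcal/mol into -28.4 kcal/mol (less 3.4 kcal/mol), where ωB97M-V/def2-TZVP gives -28.5 kcal/mol, 0.1 kcal/mol away, inside the margin.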